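The bonds to be made and broken are read off the labelled reaction `C[CH:5]([N:3]=[O:1])/[C:8](N)=[N:6]\O>>C/[CH:5]=[C:8](\N)[N:6](O)[N:3]=[O:1]`. Sorted by what happens to the bonds, this step stands with steps that start from one molecule, from a public data set, recomputed alike, in which likewise a nitrogen-nitrogen bond forms, a carbon-nitrogen bond breaks, a carbon-carbon single bond becomes a double bond and a carbon-nitrogen double bond becomes a single bond. In the steps of one class the same bonds change and the same ones share an atom; the members have at most 9 non-hydrogen atoms. N6-N3 is the bond to be made and C5-N3 the bond to be broken, so the nitroso group, N3 with its oxygen O1, changes its point of attachment from carbon to nitrogen within one molecule. In the reactant, C5 is a saturated carbon that bears a methyl group, a hydrogen, the nitroso group and C8. C8 bears an amino group and is joined by a double bond to N6, and N6 carries a hydroxyl group, drawn on the same side of that double bond as C5. N3 and N6 are linked only through C5 and C8. In the same step, C5-C8 rises to a double bond and C8-N6 drops to a single bond. At the transition state, four of the five labelled atoms form a ring and the other lies outside it. In the product, N6 bears C8, the hydroxyl group and the nitroso group through three single bonds. C5, with its methyl group and hydrogen, is doubly bonded to C8, and the methyl group is drawn on the same side of that double bond as the amino group on C8. On geometries from B3LYP-D3(BJ)/def2-SVP throughout: electronic energies in the gas phase, with barriers from the minimum at the reactant end of the path. +8.8 kcal/mol: by so much this step's barrier moves from B3LYP-D3(BJ)/def2-SVP, 27.8 kcal/mol, to ωB97M-V/def2-TZVP, 36.6 kcal/mol. Among the 67 steps of its class computed alike the median move is +2.0 kcal/mol; between -0.9 kcal/mol and +4.8 kcal/mol lie eight of ten: this step lies over the upper end of that span. The class's median move, +2.0 kcal/mol, is smaller than the allowance, so it is the allowance that counts; the barrier at ωB97M-V/def2-TZVP of a next step computed alike is estimated by its barrier at B3LYP-D3(BJ)/def2-SVP with the class's median added, give or take 2.9 kcal/mol: it held in eight of ten or more of these steps. If nothing is added, this step's barrier at B3LYP-D3(BJ)/def2-SVP is 8.8 kcal/mol off the one at ωB97M-V/def2-TZVP; adding the median gives 29.8 kcal/mol and leaves 6.8 kcal/mol: outside the allowance. The 67 steps counted include this step.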